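Notes to self, the step as drawn: `O=C[C@@H]1[C@@H](c2ccco2)[C@H:3]2[CH:7]=[CH:9][C@@H:4]1[C:2](=O)[O:6]2>>O=[C:2]=[O:6].O=C[C@@H]1[C@@H](c2ccco2)[CH:3]=[CH:7][CH:9]=[CH:4]1`. Start at the reacting atoms: C3 has an unlabelled ring carbon as a neighbour, and that carbon carries a furan ring, joined through the furan carbon next to the furan oxygen. C4 has a second unlabelled ring carbon as a neighbour, and that one carries a formyl group. These two unlabelled carbons are bonded to each other. The step drawn here, read from left to right, is a retro-Diels-Alder loss of carbon dioxide from the bicyclic adduct of a 2-pyrone and an alkene.

The left side is a single molecule, a bicyclic lactone with C3 and C4 as its bridgeheads, each bearing one hydrogen. Three bridges link them: the pair of unlabelled carbons, the alkene carbons C7 and C9, and the lactone unit of C2 and O6. C3 is bonded to O6 and C7; C4 is bonded to C2 and C9. C2 also carries a carbonyl oxygen and has no hydrogen.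

The right side has two molecules. One is carbon dioxide, built from C2, O6 and that carbonyl oxygen. The other is a cyclohexadiene, a six-membered carbon ring.

C4-C2 breaks and C3-O6 breaks. The drawing has no bond between atoms that were unbonded on the left side. In the ring, C4-C9 rises to a double bond, C7-C3 rises to a double bond, and C9-C7 drops to a single bond. In carbon dioxide, O6-C2 rises to a double bond.

The energies are electronic, in the gas phase; a reaction energy is the difference between the separate, relaxed molecules of the two sides; one set of geometries, optimised at B3LYP-D3(BJ)/def2-SVP, serves both levels. From M06-2X/def2-TZVP to ωB97M-V/def2-TZVP this step's reaction energy goes from -4.8 kcal/mol to -3.1 kcal/mol, a shift of +1.7 kcal/mol. Over 384 counted steps of this class, the same change of level shifts the reaction energy by +1.8 kcal/mol in the median, by +1.4 kcal/mol to +2.4 kcal/mol in eight of ten; this step is among those counted and lies inside that span. For a further step of this class, the reaction energy at ωB97M-V/def2-TZVP is estimated as the one at M06-2X/def2-TZVP plus 1.8 kcal/mol, usually to within 0.6 kcal/mol, as far as that span reaches from the median; it is the shift's spread that the margin measures: how near either level comes to the true value is another matter. Worked on this step, -4.8 kcal/mol plus 1.8 kcal/mol makes -3.0 kcal/mol, where ωB97M-V/def2-TZVP gives -3.1 kcal/mol, 0.1 kcal/mol away, inside the margin.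

How often such an estimate holds was counted on some computed cases of the class; for further cases it may hold less often.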